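Begin at the reactant end of the path, before any bond has started to change. Here is the whole step, with its reacting atoms labelled: `Fc1ccccc1-c1cc[c:6]([N:9]=[N+:4]=[N-:5])[n:8]c1>>Fc1ccccc1-c1cc[c:6]2[n:9][n:4][n:5][n:8]2c1`. The step drawn here, read from left to right, is an azide-tetrazole ring closure.

What do you have on the left? One molecule, `[N-:5]=[N+:4]=[N:9][c:6]1ccc(-c2ccccc2F)c[n:8]1`, a pyridine ring with two substituents. Look at the ring nitrogen, N8. It has two ring neighbours: C6 and a carbon that carries a hydrogen. C6 carries the azide group, so the chain of three nitrogens is attached right next to N8. On its other side, C6 has a ring carbon that carries a hydrogen.

Now walk along the chain. N9 is bonded to C6, N4 in the middle has the formal plus charge, and N5 at the end has the formal minus charge. And where is the second substituent? It sits on neither C6 nor N8. Go from N8 to its hydrogen-bearing neighbour, then one ring atom on, and there you find a phenyl ring. That phenyl ring has a fluorine on the carbon next to the junction between the two rings.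

What must happen to reach the right-hand side? N5 has to bond to N8. So N8-N5 is the new bond, and it is the one bond that forms. Does anything break? Nothing does: every pair of atoms bonded in the reactant is still bonded in the product, and the step starts and ends with one molecule. C6-N9, a single bond in the reactant, gains double-bond character. N4-N5 remains a bond between the same two atoms.

Now read the product, `Fc1ccccc1-c1cc[c:6]2[n:9][n:4][n:5][n:8]2c1`. It has two fused rings, one six-membered and one five-membered. The new ring runs through C6, N9, N4, N5 and N8, and it shares the atoms C6 and N8 with the pyridine ring. The formal charges of the azide group are gone from the drawing, and the fluorine-bearing phenyl ring stays on the same ring carbon.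

Counted from the minimum at the reactant end of the path, the energies are electronic, at B3LYP-D3(BJ)/def2-SVP in the gas phase; how far a bond has come is measured by the share made of its change in Wiberg bond order from end to end of the path. 20.7 kcal/mol is the barrier, +1.8 kcal/mol the reaction energy. The saddle point in numbers: N8-N5 1.98 Å (bond order 0.45). There the forming bond has come 37% of its way; in its class, 382 steps computed alike, the median is 36% and eight of ten lie between 23% and 39%: this step lies inside that span. Of these steps the half with a reaction energy of +0.9 kcal/mol or under has its saddle points at a median of 25%, the other half at 38%: in this class the bonds have come less far at the saddle points of the steps with the lower reaction energies; this step is of the half with the higher reaction energies. Its class beside two others computed alike, in the order of their median reaction energies; each gives that median and the median of how far the bonds have come at the saddle points: 149 steps of the kind a 1,3-dipolar cycloaddition of a nitrile imine to an alkyne: -107.9 kcal/mol, 15%; 142 steps of the kind a loss of carbon dioxide from a beta-lactone ([2+2] cycloreversion to an alkene): -14.7 kcal/mol, 59%; this step's own class, 382 steps: +0.9 kcal/mol, 36%. B3LYP-D3(BJ)/def2-SVP puts this step's reaction energy too high: on the same geometries ωB97M-V/def2-TZVP gives -4.2 kcal/mol. In electronic energy the step is therefore downhill, not uphill. At ωB97M-V/def2-TZVP the median reaction energy for this step's class would be about -5 kcal/mol in place of +0.9 kcal/mol, so over half of the steps counted for it are downhill, not uphill.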